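Which bonds change when this nitrile sulfide meets this nitrile, how high is the barrier, and what margin do I keep for a further step of the same kind?

Let us begin with the groups on the reacting atoms in the drawing, `O=C(C(F)(F)F)[C:7]#[N+:4][S-:6].COC[C:9]#[N:8]>>COC[c:9]1[s:6][n:4][c:7](C(=O)C(F)(F)F)[n:8]1`: C7 bears a trifluoroacetyl group, attached through its carbonyl carbon, and C9 bears a methoxymethyl group, attached through its methylene carbon. The step drawn here, read from left to right, is a 1,3-dipolar cycloaddition of a nitrile sulfide to a nitrile.

Now take each molecule in turn. The nitrile sulfide `O=C([C:7]#[N+:4][S-:6])C(F)(F)F` is a chain of three atoms, C7, N4 and S6. C7-N4 is drawn as a triple bond, N4 has a formal positive charge, and S6, at the end of the chain, has a formal negative charge. The nitrile `COC[C:9]#[N:8]` has a triple bond N8-C9, and N8 carries no substituent.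

Two bonds form. C7-N8 joins the carbon end of the chain to the nitrile nitrogen, and S6-C9 joins the sulfur end to the nitrile carbon. C7-N4 and N8-C9 are triple bonds in the reactants and ring bonds in the product. What is new in the product `COC[c:9]1[n:8][c:7](C(=O)C(F)(F)F)[n:4][s:6]1` is a five-membered ring of S6, N4, C7, N8 and C9, and N4 and S6 now have no formal charge.

In this class two molecules meet at the saddle point; its barriers here are measured from the separated molecules, at B3LYP-D3(BJ)/def2-SVP, on that level's own geometries and harmonic frequencies, each gas ideal at 1 atm, 298.15 K. From electronic to Gibbs free energy a barrier adds three changes: zero-point energy, thermal enthalpy, and entropy times minus the temperature. This step's barrier: 2.0 kcal/mol in electronic energy, 16.4 kcal/mol in free energy; the correction is +14.4 kcal/mol. By itself the entropy term is +14.0 kcal/mol: two molecules that moved freely are one unit at the saddle point, and that motion is now vibration. Among 35 steps of this class the correction runs from +11.8 kcal/mol to +13.9 kcal/mol in four cases of five, with +12.6 kcal/mol as its median; the step told here lies over that range. With only the electronic barrier of a further step in hand: add 12.6 kcal/mol, keep 1.3 kcal/mol as margin; at least four of five counted steps lay inside. Here: 2.0 kcal/mol plus 12.6 kcal/mol makes 14.6 kcal/mol, against 16.4 kcal/mol computed: 1.8 kcal/mol apart, outside the margin.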